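Look with me at what has to happen in `C#[C:2][O:4][CH2:6][O:7]C`. O7-C2 forms, O4-C2 breaks, C6-O7 breaks, and C6-O4 rises to a double bond. What do you get out of that? You get `[CH2:6]=[O:4]`, built from O4 and C6, and `C#[C:2][O:7]C`, in which the alkyne carbon C2 now carries O7 with its methyl group. The methylene group C6 leaves with one oxygen, and the other oxygen takes the vacant place on C2.

Which atoms are involved at the saddle point? C2, O4, C6 and O7, and there the reacting atoms form a ring of four atoms. The saddle point and the minima on both sides of it were optimised at B3LYP-D3(BJ)/def2-SVP; each further level is a single point on those structures.

Here are the questions you can put to this case. How high is the barrier of this step at the level of the geometries? What do the two other levels give for it? And what do the three levels give for the reaction energy?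

One convention you need for every energy: the level is B3LYP-D3(BJ)/def2-SVP in the gas phase and the energies are given in electronic energy, unless something else is named; a barrier is counted from the minimum at the reactant end of the path.

Now the barriers: keeping the structures of the saddle point and of the minima on both sides as B3LYP-D3(BJ)/def2-SVP gave them, the barrier in electronic energy above the minimum at the reactant end of the path in the gas phase is 69.3 kcal/mol at B3LYP-D3(BJ)/def2-SVP, 72.7 kcal/mol at M06-2X/def2-TZVP and 69.8 kcal/mol at ωB97M-V/def2-TZVP.

Next, the two ends of the path. With the level of the geometries the step has an 11.8 kcal/mol reaction energy in electronic energy between the minima at the two ends of the path at B3LYP-D3(BJ)/def2-SVP in the gas phase. The next level in the row assigns it a 14.8 kcal/mol reaction energy in electronic energy between the minima at the two ends of the path at M06-2X/def2-TZVP//B3LYP-D3(BJ)/def2-SVP in the gas phase. From the third level comes a 12.5 kcal/mol reaction energy in electronic energy between the minima at the two ends of the path at ωB97M-V/def2-TZVP//B3LYP-D3(BJ)/def2-SVP in the gas phase.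

What remains are the shifts of the barrier, taken in the same order of levels. For the one, set against B3LYP-D3(BJ)/def2-SVP, M06-2X/def2-TZVP//B3LYP-D3(BJ)/def2-SVP raises the barrier, counted from the minimum at the reactant end of the path, by 3.4 kcal/mol, both in electronic energy in the gas phase. For the other, set against B3LYP-D3(BJ)/def2-SVP, ωB97M-V/def2-TZVP//B3LYP-D3(BJ)/def2-SVP moves the barrier, counted from the minimum at the reactant end of the path, by 0.6 kcal/mol, which counts as about the same, both in electronic energy in the gas phase.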